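`C=[CH:1]C.N[N:2](N)[CH:5]=O`

The ring of the reacting atoms at the saddle point has four members, C1, C5, N2 and H1, and it belongs to the step `C=[CH:1]C.N[N:2](N)[CH:5]=O>>C=[C:1](C)[CH:5]=O.N[NH:2]N`. A carbon-carbon bond forms, a hydrogen-nitrogen bond forms, a carbon-hydrogen bond breaks and a carbon-nitrogen bond breaks: this pattern the step shares with the other members of its class, steps that start from two molecules, all from a public data set, all recomputed at one level. Membership goes by the changing bonds and by which of them share an atom, not by what else the molecules bear; the largest member has 10 non-hydrogen atoms. One reactant is propene, `C=[CH:1]C`. Its reacting carbon C1 is the central atom of the three-carbon chain: it bears a methyl group, a methylene end joined to it by a double bond, and the hydrogen H1. The other reactant, `N[N:2](N)[CH:5]=O`, is a formamide whose nitrogen carries two amino groups. That nitrogen, N2, is bonded to the nitrogen atoms of both amino groups and to C5, and each amino nitrogen bears two hydrogens of its own. C5 is the formyl carbon, with a double bond to oxygen and one hydrogen. In propene, C1-H1 breaks; in the formamide, N2-C5 breaks. C1-C5 forms between the central carbon of propene and the formyl carbon, and H1-N2 forms between the hydrogen taken from propene and the nitrogen that held the formyl group. The products are methacrolein, `C=[C:1](C)[CH:5]=O`, in which C1 now bears the formyl group in place of H1, and triazane, `N[NH:2]N`, a chain of three nitrogen atoms in which N2 now bears the former H1 in place of the formyl group. In this class two molecules meet at the saddle point; its barriers here are measured from the separated molecules, at B3LYP-D3(BJ)/def2-SVP, on that level's own geometries and harmonic frequencies, each gas ideal at 1 atm, 298.15 K. The Gibbs free energy of activation is the electronic barrier plus the changes in zero-point energy and thermal enthalpy, plus the entropy term, which is minus the temperature times the change in entropy. For this step the calculation gives 64.8 kcal/mol in electronic energy and 75.0 kcal/mol in free energy: its correction is +10.2 kcal/mol. At the saddle point the two partners travel and tumble as one body; the free motion that is lost shows in the entropy term, +12.8 kcal/mol by itself. 130 steps counted for the class: a median correction of +9.7 kcal/mol, four in five between +8.3 kcal/mol and +11.2 kcal/mol; this step's correction lies inside that range. Adding 9.7 kcal/mol to the electronic barrier of each of these steps gave the one in free energy to within 1.5 kcal/mol in at least four cases in five: the margin to keep. The rule's answer for this step is 74.5 kcal/mol, the calculated barrier 75.0 kcal/mol; they part by 0.5 kcal/mol: inside the margin.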